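In `N#CC[N:8]=[N+:7]=[N-:2].C=CC[CH:5]=[CH2:4]>>C=CC[C@H:5]1[N:8](CC#N)[N:7]=[N:2][CH2:4]1`, the bonds to be made are N8-C5 and N2-C4, and no bond is drawn as broken outright. As drawn, from left to right, this step is a 1,3-dipolar cycloaddition of an azide to an alkene.

What are the two molecules on the left? `N#CC[N:8]=[N+:7]=[N-:2]` is an azide, a chain of three nitrogens running from N8 through N7 to N2, with a formal positive charge on N7 and a formal negative charge on N2. N8 carries a methylene, and that methylene carries the cyano group. `C=CC[CH:5]=[CH2:4]` is a chain of five carbons with a double bond at each end and one methylene between the two double bonds. The double bond that reacts is C5-C4.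

What becomes of the drawn double bonds at the reacting atoms? N8-N7 drops to a single bond, and C5-C4 drops to a single bond.

What stands on the right? `C=CC[C@@H:5]1[CH2:4][N:2]=[N:7][N:8]1CC#N` is one neutral molecule with a ring of five atoms: three nitrogens in a row and two carbons, with a double bond between N7 and N2.

What sits at the reacting atoms? N8 bears the cyanomethyl group, and N2 bears no substituent. C4 is a methylene, and C5 carries one hydrogen and a side chain of a methylene and a vinyl group. C5 is a stereocentre in the product as drawn.

Electronic energies in the gas phase are used throughout; a reaction energy is the difference between the separate, relaxed molecules of the two sides; one set of geometries, optimised at B3LYP-D3(BJ)/def2-SVP, serves both levels. The reaction energy of this step is -33.3 kcal/mol at B3LYP-D3(BJ)/def2-SVP, -35.7 kcal/mol at ωB97M-V/def2-TZVP, a shift of -2.4 kcal/mol. For this class (636 counted steps), the shift has its median at -2.8 kcal/mol; -3.9 kcal/mol to -1.6 kcal/mol holds eight of ten; this step, one of those counted, lies inside that span. For a further step of this class, take 2.8 kcal/mol off its reaction energy at B3LYP-D3(BJ)/def2-SVP to estimate the one at ωB97M-V/def2-TZVP, give or take 1.2 kcal/mol, that span's farthest reach from its median; what the margin covers is the shift's spread among the counted steps, not the error of either level. On this step: -33.3 kcal/mol less 2.8 kcal/mol gives -36.1 kcal/mol; the calculation at ωB97M-V/def2-TZVP has -35.7 kcal/mol; 0.4 kcal/mol apart, inside the margin.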